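`C=[CH:5]C.N[NH:3][CH:7]=O`

The ring in which the bonds change at the transition state holds four atoms, C5, H5, C7 and N3, and all four can be found in the reaction as drawn: `C=[CH:5]C.N[NH:3][CH:7]=O>>C=[C:5](C)[NH:3]N.O=[CH2:7]`. Read it the way a bench chemist reads a scheme. On the left, `C=[CH:5]C` carries H5 on its middle carbon C5, and `N[NH:3][CH:7]=O` has the nitrogen N3 joined to the formyl carbon C7. On the right, C5 holds N3 in `C=[C:5](C)[NH:3]N`, and C7 holds the former H5 in `[CH2:7]=O`. So C5-H5 breaks and N3-C7 breaks, while H5-C7 forms and C5-N3 forms: two bonds lost and two bonds made in the same step. The bond between the two nitrogens stays as drawn.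

A swap like this has a price, and a chemist wants it in plain figures. The saddle point and the minima on both sides were optimised at B3LYP-D3(BJ)/def2-SVP, and every other level here is a single point on those geometries. How high is the barrier at each level? What reaction energy does each level give? By how much does a single-point barrier differ from the barrier at the geometry's own level?

To begin, what follows is electronic energy at B3LYP-D3(BJ)/def2-SVP in the gas phase wherever nothing else is named, with each barrier counted from the separated molecules. The level that produced the structures gives a barrier of 78.4 kcal/mol in electronic energy above the separated molecules at B3LYP-D3(BJ)/def2-SVP in the gas phase. The next level brings a barrier of 83.4 kcal/mol in electronic energy above the separated molecules at M06-2X/def2-TZVP//B3LYP-D3(BJ)/def2-SVP in the gas phase. The remaining level brings a barrier of 83.7 kcal/mol in electronic energy above the separated molecules at ωB97M-V/def2-TZVP//B3LYP-D3(BJ)/def2-SVP in the gas phase.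

Next comes the balance between the two sides of the scheme. The optimised minima give a reaction energy of 19.4 kcal/mol in electronic energy between the separate, relaxed molecules of the two sides at B3LYP-D3(BJ)/def2-SVP in the gas phase. The next level brings a reaction energy of 18.7 kcal/mol in electronic energy between the separate, relaxed molecules of the two sides at M06-2X/def2-TZVP//B3LYP-D3(BJ)/def2-SVP in the gas phase. The remaining level brings a reaction energy of 19.0 kcal/mol in electronic energy between the separate, relaxed molecules of the two sides at ωB97M-V/def2-TZVP//B3LYP-D3(BJ)/def2-SVP in the gas phase.

Now the barriers go beside the one at the geometry's own level, in the same order of levels. In electronic energy in the gas phase, the change from B3LYP-D3(BJ)/def2-SVP to M06-2X/def2-TZVP//B3LYP-D3(BJ)/def2-SVP raises the barrier, counted from the separated molecules, by 5.0 kcal/mol. For the remaining level, in electronic energy in the gas phase, the change from B3LYP-D3(BJ)/def2-SVP to ωB97M-V/def2-TZVP//B3LYP-D3(BJ)/def2-SVP raises the barrier, counted from the separated molecules, by 5.4 kcal/mol.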